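I begin with the drawing. The step as drawn is `COC[CH-:4][S@+:2](C)[C:8](C)(C)[CH3:1]>>COC[CH2:4][S:2]C.C[C:8](C)=[CH2:1]`. C4 carries the negative charge and is bonded to S2, which carries the positive charge. C4 also bears a methoxymethyl group. S2 bears a methyl group and C8. C8 holds two methyl groups and C1, and C1 is a methyl carbon with H1 among its hydrogens. S2 therefore carries a tert-butyl group.

Now the right side. I see the sulfide `COC[CH2:4][S:2]C` and the alkene `[CH2:1]=[C:8](C)C`. C4 has taken H1, and S2 keeps its methyl group and C4. C1 and C8 are the two carbons of the double bond. Each product is drawn with zero formal charge.

I list the changes. H1-C4 forms. H1-C1 breaks. C8-S2 breaks. C1-C8 rises to a double bond. Three atoms need watching on the way: H1, which moves between two carbons, then C8 and S2, which part.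

As drawn, from left to right, this step is an alpha',beta elimination of a free sulfonium ylide over five centres, the ylide carbon taking the beta hydrogen, giving an alkene and a sulfide.

I fix my terms now. The bond orders are of Wiberg's kind, in the IAO basis. The level is B3LYP-D3(BJ)/def2-SVP in the gas phase, the energies are given in electronic energy and a barrier is counted from the minimum at the reactant end of the path, unless something else is named.

I start at the reactant end and keep my eye on H1, C4 and S2. The point at 25% of the stretch of the path in which the bonds change has an electronic energy at B3LYP-D3(BJ)/def2-SVP in the gas phase of 6.8 kcal/mol above the minimum at the reactant end of the path, with 2.17 Å for H1-C4 (bond order 0.06), 1.12 Å for H1-C1 (0.89), 2.16 Å for C8-S2 (0.56).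

Where does the transition state lie? 58% of the stretch of the path in which the bonds change lies before the transition state.

How high is it? The calculation gives a barrier of 10.7 kcal/mol in electronic energy above the minimum at the reactant end of the path at B3LYP-D3(BJ)/def2-SVP in the gas phase. Beside that climb stands a barrier of 21.6 kcal/mol in electronic energy above the minimum at the reactant end of the path at ωB97M-V/def2-TZVP//B3LYP-D3(BJ)/def2-SVP in the gas phase.

Is this transition state early or late? Early or late is judged here by the bond orders: on average the three forming and breaking bonds have come 35% of their way at the transition state (early under 40%, late over 60%), which makes it early; the place on the way, in per cent of the stretch, is a second measure.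

Do H1-C1 and H1-C4 change together or one after the other? Along the path H1-C1 and H1-C4 change together.

At the transition state, how does C8-S2 stand beside H1-C4 and H1-C1? At the transition state, H1-C4 is less advanced than C8-S2, and at the transition state, H1-C1 is less advanced than C8-S2.

I go on along the path and return to H1, C4 and S2. The point at 99% of the stretch of the path in which the bonds change has an electronic energy at B3LYP-D3(BJ)/def2-SVP in the gas phase of 20.8 kcal/mol below the minimum at the reactant end of the path, with 1.10 Å for H1-C4 (bond order 0.90), 2.05 Å for H1-C1 (0.04), 2.75 Å for C8-S2 (0.06).

From the point at 99% of that stretch the energy has 12.8 kcal/mol yet to fall to the minimum at the product end of the path. The calculation finds a reaction energy that comes to -33.6 kcal/mol in electronic energy between the minima at the two ends of the path at B3LYP-D3(BJ)/def2-SVP in the gas phase.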